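Start with the drawing: `C[N+:9](=[CH2:7])[N-:1]C(=O)C(F)(F)F.CCC[CH:5]=[CH2:3]>>CCC[C@H:5]1[N:1](C(=O)C(F)(F)F)[N:9](C)[CH2:7][CH2:3]1`. The step drawn here, read from left to right, is a 1,3-dipolar cycloaddition of an azomethine imine to an alkene.

In the first reactant, N9 carries a methyl group and a formal positive charge, and it is double-bonded to C7, a methylene end with two hydrogens. Its neighbour N1 carries the formal negative charge and a trifluoroacetyl group, attached through the carbonyl carbon. The reacting ends of this molecule are C7 and N1, with N9 between them. The second reactant is a plain five-carbon alkene with its double bond at the end of the chain: C3 is a methylene end with two hydrogens, and C5 has one hydrogen and a propyl group.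

Two bonds form. C7-C3 forms between the two methylene ends, and N1-C5 forms between the acylated nitrogen and the alkene carbon that bears the propyl group. The C7-N9 double bond drops to a single bond, and the C3-C5 double bond drops to a single bond. The product is one molecule, a saturated five-membered ring whose atoms run N1, N9, C7, C3, C5 and back to N1. Both formal charges are gone in this product. C5 is now a stereocentre, drawn as one configuration, with the propyl group, a hydrogen, N1 and C3 around it.

Barriers are told in electronic energy, at B3LYP-D3(BJ)/def2-SVP; a solvent model enters by single points alone, on the geometries optimised in the gas phase; the zero of every barrier is the separated molecules. This step's barrier is 5.1 kcal/mol in a conductor-like polarizable continuum model of acetonitrile and 4.6 kcal/mol in the SMD (solvation model based on density) continuum model of acetonitrile; the shift with the change of model is -0.5 kcal/mol. Looking at all 247 counted steps of this class, the same change of model shifts the barrier by -0.7 kcal/mol in the median, and by -1.2 kcal/mol to -0.4 kcal/mol in eight of ten; this step is one of the counted; it lies within that span. Where a further step of this class comes in, to get the barrier in the SMD model of acetonitrile, take 0.7 kcal/mol off the one in the conductor-like model of acetonitrile; the margin on that is 0.5 kcal/mol, the span's greatest distance from the median; the margin speaks of the shift alone and leaves open whether either model is right; the margin of this class is larger than half of its median shift (0.5 kcal/mol against 0.7 kcal/mol): in eight of ten counted steps the barrier shifts the same way, by -1.2 kcal/mol at one end and -0.4 kcal/mol at the other. For the step at hand, 5.1 kcal/mol less 0.7 kcal/mol gives 4.4 kcal/mol, beside 4.6 kcal/mol computed in the SMD model of acetonitrile, so that 0.2 kcal/mol lies between the two, inside the margin; the barrier in the conductor-like model of acetonitrile, left as it is, lies 0.5 kcal/mol from the value computed in the SMD model of acetonitrile. On the same geometries the more reliable ωB97M-V/def2-TZVP puts this step's gas-phase barrier 7.2 kcal/mol higher than B3LYP-D3(BJ)/def2-SVP does.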